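`[CH:2]#[N+:6][NH-:1].CC[C:3](C(=O)OC)=[CH2:9]`

An ethyl group and a methyl ester group sit on C3, next to the methylene end C9, in the reaction as drawn: `[CH:2]#[N+:6][NH-:1].CC[C:3](C(=O)OC)=[CH2:9]>>CC[C@@:3]1(C(=O)OC)[NH:1][N:6]=[CH:2][CH2:9]1`.

The step drawn here, read from left to right, is a 1,3-dipolar cycloaddition of a nitrile imine to an alkene.

What are the two molecules on the left? The nitrile imine `[CH:2]#[N+:6][NH-:1]` is a chain of three atoms, with N6 between C2 and N1. C2 bears one hydrogen, N6 has a positive formal charge, and N1 bears one hydrogen and a negative formal charge. The alkene `CC[C:3](C(=O)OC)=[CH2:9]` has its double bond between the methylene end C9 and C3, the carbon that carries both groups.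

What stands on the right? The product `CC[C@@:3]1(C(=O)OC)[NH:1][N:6]=[CH:2][CH2:9]1` is one molecule with a ring of five atoms, joined in the order C3, N1, N6, C2, C9. N6 and N1 carry no formal charge as drawn. C3 now bears four different groups and is drawn with one configuration.

Which bonds are new, and which are gone? C2-C9 is a new bond, and N1-C3 is a new bond. C2-N6 is drawn triple on the left and double on the right. The double bond C9-C3 drops to a single bond.

By reaction energy is meant the difference between the separate, relaxed molecules of the two sides; the geometries come from B3LYP-D3(BJ)/def2-SVP and stay the same at both levels; all energies are electronic energies in the gas phase.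

At B3LYP-D3(BJ)/def2-SVP this step's reaction energy is -62.9 kcal/mol; at ωB97M-V/def2-TZVP it is -68.7 kcal/mol; that is a shift of -5.8 kcal/mol.

Over 323 counted steps of this class, the median shift is -5.1 kcal/mol, with eight of ten between -6.4 kcal/mol and -2.9 kcal/mol; among those counted, this step lies inside that span.

For a further step of this class, take 5.1 kcal/mol off the value at B3LYP-D3(BJ)/def2-SVP, and the result estimates that step's reaction energy at ωB97M-V/def2-TZVP, give or take 2.2 kcal/mol, that span's farthest reach from its median; the margin tells how well the one level can stand in for the other in this class, not how accurate either is.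

Worked on this step, -62.9 kcal/mol less 5.1 kcal/mol makes -68.0 kcal/mol; the calculation at ωB97M-V/def2-TZVP has -68.7 kcal/mol, 0.7 kcal/mol away, inside the margin.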